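Question: for the loss of dihydrogen from `C/C(=C\N)N=O`, how high is the barrier, how long are the two breaking bonds at the saddle point, and where on the path does that saddle point lie?

The forecaster could see the drawn structures, the list of bonds that change, the level of theory and the medium. It saw no energy, no length and no bond order from the calculation. The labelled reaction is `O=N/[C:1](=[CH:5]/[NH2:6])[CH3:4]>>[H]/[N:6]=[CH:5]\[C:1](N=O)=[CH2:4].[H][H]`. Read off the drawing, H4 sits on the methyl carbon C4 and H6 on the amino nitrogen N6. Between them lie C1, which carries the nitroso group, and C5. C4-H4 breaks, N6-H6 breaks, and H4-H6 forms as the bond of the departing dihydrogen. In the drawn product C4-C1 rises to a double bond, C1-C5 drops to a single bond, and N6-C5 rises to a double bond. The reacting atoms H4, C4, C1, C5, N6 and H6 form a ring of six atoms at the transition state.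

From these structures the forecaster reasoned that two strong bonds to hydrogen would be given up for one new bond between the hydrogens and one further pi bond. It reasoned that this balance should make the elimination costly. The forecaster thought that the nitroso group would help somewhat by conjugating with the developing diene and by easing the removal of a methyl hydrogen. It expected H6 to leave with protic character and H4 with hydridic character, and it expected this polarity to bring the cost below that of a pure hydrocarbon case. The forecaster concluded that the barrier would nevertheless stay high. The forecaster argued that a step costing energy overall should have a product-like saddle point, with both breaking bonds stretched and the new bond between the hydrogens already taking shape. For the lengths, it expected N6-H6 to be stretched less than C4-H4. The forecaster reasoned that the bond from nitrogen to hydrogen starts out shorter and that a proton-like hydrogen would move across more readily.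

Now the calculation, beginning with geometry. On the carbon side, the optimised structures have C4-H4 measuring 1.10 Å at the reactant end of the path and C4-H4 measuring 1.58 Å at the transition state. The forecast of 1.50 Å for C4-H4 is 0.08 Å shorter than the calculated value and counts as a hit. On the nitrogen side, the same structures show N6-H6 measuring 1.01 Å at the reactant end of the path and N6-H6 measuring 1.61 Å at the transition state. For this second bond, the forecast of 1.35 Å for N6-H6 is 0.26 Å shorter than the calculated value. The guess that N6-H6 would be stretched less than C4-H4 does not hold. The new bond is found with H4-H6 measuring 0.92 Å, against H4-H6 measuring 0.76 Å at the product end of the path. The saddle point carries a single imaginary frequency of 1175i cm-1.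

The next question is how far the bonds have changed. As a convention for what comes next, the charges are IAO charges and the bond orders are of Wiberg's kind, in the IAO basis, at B3LYP-D3(BJ)/def2-SVP. By that count, C4-H4 has covered 62% of the way to its product bond order at the transition state, and N6-H6 has covered 68% of the way to its product bond order. For the bond between the hydrogens, H4-H6 has covered 57% of the way to its product bond order. On average the three forming and breaking bonds stand at 63% of their change in bond order. As to where the saddle point lies on the path, the blind forecast that the transition state would be late holds: this is a late transition state.

The energy remains. Throughout, energies are given in electronic energy at ωB97M-V/def2-TZVP//B3LYP-D3(BJ)/def2-SVP in the gas phase, unless something else is named, and a barrier is counted from the minimum at the reactant end of the path. The two ends of the path are separated by a reaction energy of 52.2 kcal/mol in electronic energy between the minima at the two ends of the path at ωB97M-V/def2-TZVP//B3LYP-D3(BJ)/def2-SVP in the gas phase. Two other functionals are available for the climb: one yields a barrier of 82.6 kcal/mol in electronic energy above the minimum at the reactant end of the path at B3LYP-D3(BJ)/def2-SVP in the gas phase. The other yields a barrier of 86.6 kcal/mol in electronic energy above the minimum at the reactant end of the path at M06-2X/def2-TZVP//B3LYP-D3(BJ)/def2-SVP in the gas phase. The calculation finally arrives at a barrier of 85.6 kcal/mol in electronic energy above the minimum at the reactant end of the path at ωB97M-V/def2-TZVP//B3LYP-D3(BJ)/def2-SVP in the gas phase. The blind forecast of 68.0 kcal/mol for the barrier in electronic energy above the minimum at the reactant end of the path at ωB97M-V/def2-TZVP//B3LYP-D3(BJ)/def2-SVP in the gas phase lies 17.6 kcal/mol under the calculated value.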